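`C[C@@H](C(=O)C(F)(F)F)[c:7]1[n:2][s:6][c:5](=O)[o:9]1>>C[C@@H](C(=O)C(F)(F)F)[C:7]#[N+:2][S-:6].O=[C:5]=[O:9]`

`COC(OC)[C@H](C)[c:7]1[n:2][s:6][c:5](=O)[o:9]1>>COC(OC)[C@H](C)[C:7]#[N+:2][S-:6].O=[C:5]=[O:9]`

The pair shown is made of two reactions of a single class: from left to right as drawn, a loss of carbon dioxide from a 1,3,4-oxathiazol-2-one to a nitrile sulfide each time.

One group differs between the two structures: the trifluoroacetyl member has a trifluoroacetyl group where the dimethoxymethyl member has a dimethoxymethyl group. On the left-hand side of each reaction stands a single molecule, a five-membered ring closed by C7, N2, S6, C5 and O9, with a carbonyl oxygen on C5 and the side chain on C7. On the right-hand side stand two molecules. One is the open chain of C7, N2 and S6, drawn with a positive charge on N2 and a negative charge on S6, and it carries the side chain. The other is carbon dioxide, built from C5, O9 and the carbonyl oxygen. The bond changes are the same in both reactions. C7-O9 breaks and S6-C5 breaks, so the ring is gone. C7-N2 is a triple bond on the right-hand side, and C5-O9 rises to a double bond. On both sides the changed group sits in the side chain, on the carbon joined to C7. One carbon stands between the group and C7, so the group is on no atom whose bonds change and next to none.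

Gas phase and electronic energy are common to the four reaction energies; a difference of 1.0 kcal/mol or less is too close to call; above that, the lower reaction energy is the more negative or less positive one; one definition serves both members: right-hand side less left-hand side, taken between the separate, relaxed molecules of the two sides; the same structures, those optimised at B3LYP-D3(BJ)/def2-SVP, are used at both levels.

At B3LYP-D3(BJ)/def2-SVP the trifluoroacetyl member shows a reaction energy of 17.8 kcal/mol, the dimethoxymethyl member one of 15.2 kcal/mol: the dimethoxymethyl member is lower in reaction energy by 2.6 kcal/mol.

The trifluoroacetyl member has a reaction energy of 14.6 kcal/mol at B3LYP-D3(BJ)/def2-TZVP, the dimethoxymethyl member one of 12.1 kcal/mol; the dimethoxymethyl member's reaction energy is the lower of the two, by 2.5 kcal/mol.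

The dimethoxymethyl member's reaction energy less the trifluoroacetyl member's equals the energy of an exchange on paper, in which the dimethoxymethyl member's reaction runs forwards and the trifluoroacetyl member's backwards.

The trifluoroacetyl member's reaction energy shifts by -3.2 kcal/mol between B3LYP-D3(BJ)/def2-SVP and B3LYP-D3(BJ)/def2-TZVP; the dimethoxymethyl member's shifts by -3.1 kcal/mol; the difference reads -2.6 kcal/mol at B3LYP-D3(BJ)/def2-SVP and -2.5 kcal/mol at B3LYP-D3(BJ)/def2-TZVP and so changes by 0.1 kcal/mol.

The count for this class covers 189 pairs built from 157 reactions: 0.1 kcal/mol is the median size of a difference's change, 3.0 kcal/mol that of a reaction energy's shift; in eight pairs out of ten the change is 0.2 kcal/mol or less; a lower member is named at B3LYP-D3(BJ)/def2-SVP in 50 pairs; at B3LYP-D3(BJ)/def2-TZVP that member stays lower in 42, gives way in none, and the call is too close in 8; this pair was itself counted.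

On a further pair from this class, the difference at B3LYP-D3(BJ)/def2-TZVP can be put equal to the one at B3LYP-D3(BJ)/def2-SVP, a rule that is off by 0.2 kcal/mol or less eight times out of ten; in 42 of the 50 ranked pairs the lower member stays the same; the 0.1 kcal/mol of a difference compares with 3.0 kcal/mol for a reaction energy on its own: at least double; agreement between the two settings is counted; the accuracy of either level is a separate matter.

The rule, applied to this pair, misses by 0.1 kcal/mol, within the 0.2 kcal/mol allowed; at B3LYP-D3(BJ)/def2-SVP as at B3LYP-D3(BJ)/def2-TZVP, the lower reaction energy belongs to the dimethoxymethyl member.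

How often such an estimate holds was counted on some computed cases of the class; for further cases it may hold less often.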